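On the board we have `F/[CH:1]=[CH:5]/[CH:7]=[CH:9]/CCC/[CH:3]=[CH:2]/Cl>>F[C@@H:1]1[CH:5]=[CH:7][C@@H:9]2CCC[C@@H:3]2[C@H:2]1Cl`. Fluorine sits on C1, one end of the diene running from C1 to C9, and chlorine sits on C2, which is double-bonded to C3. The other end of the diene, C9, carries a chain of three methylene groups that ends at C3. Two bonds form, C1-C2 and C9-C3. C1-C5, C7-C9 and C2-C3 each drop to a single bond, and C5-C7 rises to a double bond. The step drawn here, read from left to right, is an intramolecular Diels-Alder reaction. The product as drawn holds a six-membered ring fused to a five-membered ring, and the saddle point on the way there has a cis ring fusion.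

So we ask: how high is the barrier at that saddle point, which kind of energy are we quoting, and from where do we count it? The level is ωB97M-V/def2-TZVP//B3LYP-D3(BJ)/def2-SVP in the gas phase, the energies are given in electronic energy and a barrier is counted from the reactant at its lowest located minimum, unless something else is named. We begin with the bare electronic energy, and the calculation places the saddle point at a 29.3 kcal/mol barrier at ωB97M-V/def2-TZVP//B3LYP-D3(BJ)/def2-SVP in the gas phase, in electronic energy, above the reactant at its lowest located minimum.

Now we walk along the kinds of energy. With zero-point energy we write a 30.1 kcal/mol barrier at ωB97M-V/def2-TZVP//B3LYP-D3(BJ)/def2-SVP in the gas phase, in electronic energy with zero-point energy, above the reactant at its lowest located minimum. Going from electronic energy to electronic energy with zero-point energy at B3LYP-D3(BJ)/def2-SVP in the gas phase moves the barrier, counted from the reactant at its lowest located minimum, by 0.8 kcal/mol: the two values count as about the same.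

The enthalpy of activation is the enthalpy of the saddle point minus that of the reactant, each being the electronic energy plus its zero-point and thermal contributions. On this scale we have a 28.7 kcal/mol barrier at ωB97M-V/def2-TZVP//B3LYP-D3(BJ)/def2-SVP in the gas phase, in enthalpy, above the reactant at its lowest located minimum. Going from electronic energy to enthalpy at B3LYP-D3(BJ)/def2-SVP in the gas phase moves the barrier, counted from the reactant at its lowest located minimum, by 0.6 kcal/mol: the two values count as about the same.

The next rung is free energy, where we find a 33.6 kcal/mol barrier at ωB97M-V/def2-TZVP//B3LYP-D3(BJ)/def2-SVP in the gas phase, in free energy (harmonic, 1 atm), above the reactant at its lowest located minimum. Going from electronic energy to free energy (harmonic, 1 atm) at B3LYP-D3(BJ)/def2-SVP in the gas phase raises the barrier, counted from the reactant at its lowest located minimum, by 4.3 kcal/mol. What happens when we treat the low modes another way? The answer is a 32.5 kcal/mol barrier at ωB97M-V/def2-TZVP//B3LYP-D3(BJ)/def2-SVP in the gas phase, in free energy (low modes after Grimme, 1 atm), above the reactant at its lowest located minimum. Going from electronic energy to free energy (low modes after Grimme, 1 atm) at B3LYP-D3(BJ)/def2-SVP in the gas phase raises the barrier, counted from the reactant at its lowest located minimum, by 3.2 kcal/mol. And the standard state? Here we write a 33.6 kcal/mol barrier at ωB97M-V/def2-TZVP//B3LYP-D3(BJ)/def2-SVP in the gas phase, in free energy (harmonic, 1 M), above the reactant at its lowest located minimum, and beside it a 32.5 kcal/mol barrier at ωB97M-V/def2-TZVP//B3LYP-D3(BJ)/def2-SVP in the gas phase, in free energy (low modes after Grimme, 1 M), above the reactant at its lowest located minimum.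

Where else can the count begin? The path has a starting point of its own, and from it we read a 26.9 kcal/mol barrier at ωB97M-V/def2-TZVP//B3LYP-D3(BJ)/def2-SVP in the gas phase, in electronic energy, above the minimum at the reactant end of the path.

Last, we look at where the step leads. We find a -42.9 kcal/mol reaction energy at ωB97M-V/def2-TZVP//B3LYP-D3(BJ)/def2-SVP in the gas phase, in electronic energy, between the minima at the two ends of the path. We also have a -37.7 kcal/mol reaction energy at B3LYP-D3(BJ)/def2-SVP in the gas phase, in electronic energy, between the minima at the two ends of the path.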